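Two bonds have to break in `COC(=O)[C:4]1=[C:3](N(C)C(C)=O)[C@@H:8]2O[C@H:7]1[CH:6]=[CH:9]2>>COC(=O)[C:4]#[C:3]N(C)C(C)=O.o1[cH:8][cH:9][cH:6][cH:7]1`: C8-C3 and C7-C4. No new bond forms between separate atoms in this step. What changes elsewhere is the order of bonds that stay in place.

Which atoms carry what? C3, C4, C7, C6, C9 and C8 make up a six-membered carbon ring, and an oxygen bridges C7 and C8. C3 bears the nitrogen of the amide group, and C4 bears the ester group. That bridging oxygen, with C8, C9, C6 and C7, makes up the five-membered ring of the furan.

What becomes of the remaining bonds? The drawn C4-C3 double bond ends as the triple bond of the alkyne. With the furan written in localised double bonds, C8-C9 and C6-C7 each rise to a double bond, and C9-C6 drops to a single bond. The step drawn here, read from left to right, is a retro-Diels-Alder loss of an alkyne from a 7-oxanorbornadiene to a furan.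

Where does the geometry come from? The saddle point and the minima on both sides were optimised at B3LYP-D3(BJ)/def2-SVP, and every other level here is a single point on those geometries. Three questions stay open. How high is the barrier at the level of the geometry? What do the other levels give for it? How far does each of them stand from that first number?

What follows is electronic energy at B3LYP-D3(BJ)/def2-SVP in the gas phase wherever nothing else is named, with each barrier counted from the reactant at its lowest located minimum. Here the loss of the alkyne faces a barrier in electronic energy above the reactant at its lowest located minimum at B3LYP-D3(BJ)/def2-SVP in the gas phase that comes to 36.0 kcal/mol.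

Now the single points. First comes the level that differs from the geometry's own in its basis set alone. There the step meets a barrier in electronic energy above the reactant at its lowest located minimum at B3LYP-D3(BJ)/def2-TZVP//B3LYP-D3(BJ)/def2-SVP in the gas phase that comes to 35.1 kcal/mol. Then come two levels with other functionals and one shared basis set. The first of these yields a barrier in electronic energy above the reactant at its lowest located minimum at M06-2X/6-311+G(d,p)//B3LYP-D3(BJ)/def2-SVP in the gas phase that comes to 40.7 kcal/mol. The second yields a barrier in electronic energy above the reactant at its lowest located minimum at ωB97X-D/6-311+G(d,p)//B3LYP-D3(BJ)/def2-SVP in the gas phase that comes to 43.6 kcal/mol.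

What separates the two ends of the step? The calculation places between them a reaction energy of 19.7 kcal/mol in electronic energy between the separate, relaxed molecules of the two sides at B3LYP-D3(BJ)/def2-SVP in the gas phase. The first single point brings a reaction energy of 13.9 kcal/mol in electronic energy between the separate, relaxed molecules of the two sides at B3LYP-D3(BJ)/def2-TZVP//B3LYP-D3(BJ)/def2-SVP in the gas phase. The second brings a reaction energy of 20.4 kcal/mol in electronic energy between the separate, relaxed molecules of the two sides at M06-2X/6-311+G(d,p)//B3LYP-D3(BJ)/def2-SVP in the gas phase, and the third brings a reaction energy of 21.6 kcal/mol in electronic energy between the separate, relaxed molecules of the two sides at ωB97X-D/6-311+G(d,p)//B3LYP-D3(BJ)/def2-SVP in the gas phase.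

That leaves the distance of each barrier from the one at the level of the geometry, taken in the same order. Set against B3LYP-D3(BJ)/def2-SVP, B3LYP-D3(BJ)/def2-TZVP//B3LYP-D3(BJ)/def2-SVP moves the barrier, counted from the reactant at its lowest located minimum, by 1.0 kcal/mol, which counts as about the same, both in electronic energy in the gas phase. Next in that order, set against B3LYP-D3(BJ)/def2-SVP, M06-2X/6-311+G(d,p)//B3LYP-D3(BJ)/def2-SVP raises the barrier, counted from the reactant at its lowest located minimum, by 4.7 kcal/mol, both in electronic energy in the gas phase. And for the third single point, set against B3LYP-D3(BJ)/def2-SVP, ωB97X-D/6-311+G(d,p)//B3LYP-D3(BJ)/def2-SVP raises the barrier, counted from the reactant at its lowest located minimum, by 7.6 kcal/mol, both in electronic energy in the gas phase.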